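In `CS/[CH:6]=[CH:8]/[CH:9]=[CH2:2].COCC[CH:4]=[O:3]>>COCC[C@H:4]1[C@@H:6](SC)[CH:8]=[CH:9][CH2:2][O:3]1` two bonds have to be made, C6-C4 and C2-O3. Nothing has to come off outright: C4-O3 drops to a single bond, C6-C8 and C9-C2 each drop to a single bond, and C8-C9 rises to a double bond. As drawn, from left to right, this step is a hetero-Diels-Alder reaction of a diene with a heterodienophile. Reading the drawing as a synthetic chemist, I see the carbon carrying the methylthio group, C6, joined to the aldehyde carbon C4, and the methylene end C2 joined to the aldehyde oxygen O3. The product, `COCC[C@@H:4]1[O:3][CH2:2][CH:9]=[CH:8][C@@H:6]1SC`, is a six-membered ring of O3, C2, C9, C8, C6 and C4, with the methoxyethyl chain on C4, the methylthio group on C6 and the one remaining double bond at C8-C9.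

That much comes from the drawing. What it leaves open is the price. The saddle point and the minima on both sides were optimised at B3LYP-D3(BJ)/def2-SVP, and every other level named below is a single point on those geometries. At the saddle point the reacting atoms form a ring of six atoms, and its shape is endo. How high is the barrier at each level? What reaction energy goes with it? And how far does each barrier lie from the value at the geometry's own level?

A note for reading the figures: unless the sentence names something else, read every energy as electronic energy at B3LYP-D3(BJ)/def2-SVP in the gas phase and every barrier as measured from the separated molecules. To reach the saddle point, the aldehyde and the diene pay a 21.1 kcal/mol barrier above the separated molecules, in electronic energy at B3LYP-D3(BJ)/def2-SVP in the gas phase. Closing the ring ends the step with a -26.1 kcal/mol reaction energy between the separate, relaxed molecules of the two sides, in electronic energy at B3LYP-D3(BJ)/def2-SVP in the gas phase.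

Take next the two other basis sets paired with the functional of the geometry. The first of these single points gives a 20.5 kcal/mol barrier above the separated molecules, in electronic energy at B3LYP-D3(BJ)/6-31G(d)//B3LYP-D3(BJ)/def2-SVP in the gas phase. For the ring product, the figure is a -25.9 kcal/mol reaction energy between the separate, relaxed molecules of the two sides, in electronic energy at B3LYP-D3(BJ)/6-31G(d)//B3LYP-D3(BJ)/def2-SVP in the gas phase. With B3LYP-D3(BJ)/def2-SVP as the reference, B3LYP-D3(BJ)/6-31G(d)//B3LYP-D3(BJ)/def2-SVP moves the barrier, counted from the separated molecules, by no more than 0.6 kcal/mol, in electronic energy in the gas phase: the two values count as about the same.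

The second basis set brings a 26.0 kcal/mol barrier above the separated molecules, in electronic energy at B3LYP-D3(BJ)/def2-TZVP//B3LYP-D3(BJ)/def2-SVP in the gas phase. On the product side stands a -17.7 kcal/mol reaction energy between the separate, relaxed molecules of the two sides, in electronic energy at B3LYP-D3(BJ)/def2-TZVP//B3LYP-D3(BJ)/def2-SVP in the gas phase. With B3LYP-D3(BJ)/def2-SVP as the reference, B3LYP-D3(BJ)/def2-TZVP//B3LYP-D3(BJ)/def2-SVP gives a barrier, counted from the separated molecules, that is 4.9 kcal/mol higher, in electronic energy in the gas phase.

Now come two single points with a second functional, M06-2X/6-31G(d) and M06-2X/6-311+G(d,p). The first of the pair shows a 22.7 kcal/mol barrier above the separated molecules, in electronic energy at M06-2X/6-31G(d)//B3LYP-D3(BJ)/def2-SVP in the gas phase. Its ring product comes with a -32.7 kcal/mol reaction energy between the separate, relaxed molecules of the two sides, in electronic energy at M06-2X/6-31G(d)//B3LYP-D3(BJ)/def2-SVP in the gas phase. With B3LYP-D3(BJ)/def2-SVP as the reference, M06-2X/6-31G(d)//B3LYP-D3(BJ)/def2-SVP gives a barrier, counted from the separated molecules, that is 1.6 kcal/mol higher, in electronic energy in the gas phase.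

The second of the pair shows a 24.9 kcal/mol barrier above the separated molecules, in electronic energy at M06-2X/6-311+G(d,p)//B3LYP-D3(BJ)/def2-SVP in the gas phase. For the finished ring, the figure is a -28.1 kcal/mol reaction energy between the separate, relaxed molecules of the two sides, in electronic energy at M06-2X/6-311+G(d,p)//B3LYP-D3(BJ)/def2-SVP in the gas phase. With B3LYP-D3(BJ)/def2-SVP as the reference, M06-2X/6-311+G(d,p)//B3LYP-D3(BJ)/def2-SVP gives a barrier, counted from the separated molecules, that is 3.8 kcal/mol higher, in electronic energy in the gas phase.

The remaining single point uses a third functional, PBE0-D3(BJ)/def2-TZVP. For the saddle point it returns a 23.3 kcal/mol barrier above the separated molecules, in electronic energy at PBE0-D3(BJ)/def2-TZVP//B3LYP-D3(BJ)/def2-SVP in the gas phase. For the product it returns a -27.3 kcal/mol reaction energy between the separate, relaxed molecules of the two sides, in electronic energy at PBE0-D3(BJ)/def2-TZVP//B3LYP-D3(BJ)/def2-SVP in the gas phase. With B3LYP-D3(BJ)/def2-SVP as the reference, PBE0-D3(BJ)/def2-TZVP//B3LYP-D3(BJ)/def2-SVP gives a barrier, counted from the separated molecules, that is 2.2 kcal/mol higher, in electronic energy in the gas phase.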